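Bonds to break in `CC(=O)O[C@H]1C(C)(C)[C@@H:8]2[CH:2]=[CH:9][C@H:1]1[C:4](=O)[O:3]2>>O=[C:4]=[O:3].CC(=O)O[C@H]1C(C)(C)[CH:8]=[CH:2][CH:9]=[CH:1]1`: C1-C4 and C8-O3, with no new bond drawn between atoms that were apart. The reactant is a lactone with an acetoxy group on it, and the products are carbon dioxide and a cyclohexadiene. The reactant's skeleton holds a ring of six carbon atoms with one double bond. Going round from C1: C9 and C2 share the double bond, C8 comes next, then a carbon with two methyl groups, then a carbon with one hydrogen and the acetoxy group, and that carbon closes back to C1. C1 and C8 are also joined across this ring by a two-atom ester link: C4, the carbonyl carbon, sits on C1, and O3, the lactone's ring oxygen, sits on C8. O3-C4 rises to a double bond, and C4 leaves with its two oxygens as carbon dioxide. In the carbon ring, C1-C9 and C2-C8 each rise to a double bond, while C9-C2 drops to a single bond. C1 and C8 are now alkene carbons, each with one hydrogen, and the ring's two double bonds are joined through C9 and C2.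

This reaction's class has a card (the numbers of one class's reactions, counted together), which rests on 30 reactions of our own computing; each is, as drawn, a retro-Diels-Alder loss of carbon dioxide from the bicyclic adduct of a 2-pyrone and an alkene; they all start from the adduct of 2-pyrone, methyl 2-pyrone-3-carboxylate or methyl 2-pyrone-5-carboxylate, and an alkene that bears two or three groups on its double bond. At ωB97M-V/def2-TZVP//B3LYP-D3(BJ)/def2-SVP in the gas phase, all energies are electronic; a barrier counts from the minimum at the reactant end of the path. Half of the card's barriers lie under 38.5 kcal/mol, half over it; the middle eight tenths reach from 37.2 kcal/mol to 40.1 kcal/mol. For a member left out, the estimate by the others' median lies 1.2 kcal/mol from its calculated barrier on the mean; it comes within two kcal/mol for 93% of the members. This reaction's own estimate, made without it, is 38.4 kcal/mol. This reaction's calculated barrier is 38.7 kcal/mol. This reaction's barrier falls inside the span of eight of ten of the card's barriers. The estimate missed by 0.3 kcal/mol, too low; that is smaller than the card's mean error of 1.2 kcal/mol. At the saddle point, C1-C4 measures 1.77 Å to 1.85 Å in eight of ten of the card's reactions, 1.81 Å by the card's estimate and 1.80 Å in the calculation; C8-O3 measures 2.11 Å to 2.23 Å in eight of ten of the card's reactions, 2.17 Å by the card's estimate and 2.18 Å in the calculation.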